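`[N-:5]=[N+:1]=[O:8].O=C1C=CC(=O)N1C[CH:3]=[CH2:6]`

The alkene carries its substituent on one carbon alone: C3 bears one hydrogen and a methylene group that links it to the ring nitrogen of a maleimide, and C6 is a terminal methylene end with two hydrogens. The ring nitrogen of the maleimide stands between two carbonyl groups. The other reactant is an unbranched chain of three atoms, with N1 in the middle and N5 and O8 at its ends. The step as drawn is `[N-:5]=[N+:1]=[O:8].O=C1C=CC(=O)N1C[CH:3]=[CH2:6]>>O=C1C=CC(=O)N1C[C@H:3]1[O:8][N:1]=[N:5][CH2:6]1`. As drawn, from left to right, this step is a 1,3-dipolar cycloaddition of nitrous oxide to an alkene. In the chain, N1 bears a formal positive charge and N5 a formal negative charge, and N1 is double-bonded to each end atom. Neither N5 nor O8 carries any other substituent. The product side holds a single molecule, in which O8-C3 forms and N5-C6 forms. Neither reactant loses an atom; C3-C6 drops to a single bond, and O8-N1 drops to a single bond. The product has a new five-membered ring made of one oxygen, two nitrogens and two carbons. The formal charges on N1 and N5 are gone from the drawing. C3 is now a stereocentre, bearing hydrogen, the methylene link, O8 and C6. Each reaction energy is taken between the separate, relaxed molecules of the two sides; all energies are electronic energies in the gas phase; one set of geometries, optimised at B3LYP-D3(BJ)/def2-SVP, serves both levels. For this step the calculation gives a reaction energy of -10.5 kcal/mol at B3LYP-D3(BJ)/def2-SVP and of -5.8 kcal/mol at B3LYP-D3(BJ)/def2-TZVP, a shift of +4.7 kcal/mol. Over 152 counted steps of this class, the same change of level shifts the reaction energy by +4.0 kcal/mol in the median, by +3.4 kcal/mol to +4.7 kcal/mol in eight of ten; among those counted, this step lies at the upper end of that span. For a further step in this class, add 4.0 kcal/mol to the value at B3LYP-D3(BJ)/def2-SVP, and the result estimates its reaction energy at B3LYP-D3(BJ)/def2-TZVP; the margin is 0.7 kcal/mol, that span's farthest reach from its median; it is the shift's spread that the margin measures: how near either level comes to the true value is another matter. On this step: -10.5 kcal/mol plus 4.0 kcal/mol gives -6.5 kcal/mol; the calculation at B3LYP-D3(BJ)/def2-TZVP has -5.8 kcal/mol; 0.7 kcal/mol apart, inside the margin.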